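`O=[S@:6]1[CH2:4][CH:9]=[CH:5][C@H:2](c2ncco2)[O:7]1>>O=[S:6]=[O:7].c1coc(/[CH:2]=[CH:5]/[CH:9]=[CH2:4])n1`

`O=[N+]([O-])c1cccc([C@H:2]2[CH:5]=[CH:9][CH2:4][S@:6](=O)[O:7]2)c1>>O=[N+]([O-])c1cccc(/[CH:2]=[CH:5]/[CH:9]=[CH2:4])c1.O=[S:6]=[O:7]`

Taken from left to right as drawn, the one reaction is a retro-hetero-Diels-Alder loss of sulfur dioxide from a sultine to a diene and so is the other.

The single change between the two structures is the group on C2: an oxazol-2-yl ring in the oxazol-2-yl member, a 3-nitrophenyl ring in the 3-nitrophenyl member. On the left-hand side of each reaction stands one molecule, a ring of six atoms running S6, C4, C9, C5, C2, O7 and back to S6. In that ring S6 also carries a doubly bonded oxygen atom, C4 is a methylene carbon, and C9 and C5 share a double bond. On the right-hand side stand two molecules: sulfur dioxide, which holds S6 and O7, and a diene, which holds the chain C2, C5, C9, C4. The same bonds change in both reactions. C4-S6 breaks and C2-O7 breaks. C4-C9, C5-C2 and O7-S6 each rise to a double bond, and C9-C5 drops to a single bond. On the left-hand side the changed group is bonded directly to C2, an atom whose bonds change, and C2 also bears O7 and C5. In the oxazol-2-yl member the atom bonded to C2 is the ring carbon between the ring oxygen and the ring nitrogen. In the 3-nitrophenyl member it is a benzene ring carbon, and the nitro group stands further off, meta to that carbon. On the right-hand side the group stands on C2 at the end of the diene, with C2 doubly bonded to C5.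

Lower means further towards the negative; at 1.0 kcal/mol or less apart, two reaction energies are too close to call; for both members the reaction energy is taken between the separate, relaxed molecules of the two sides, right-hand side less left-hand side; in the solvent model no structure is relaxed again: reactants and products stand as optimised in the gas phase; neither the kind of energy nor the level changes: each number is an electronic reaction energy at B3LYP-D3(BJ)/def2-SVP.

The oxazol-2-yl member has a reaction energy of 6.0 kcal/mol in the gas phase, the 3-nitrophenyl member one of 9.3 kcal/mol; the oxazol-2-yl member's reaction energy is the lower of the two, by 3.3 kcal/mol.

For the reaction energy in a conductor-like polarizable continuum model of toluene the calculation returns 6.1 kcal/mol for the oxazol-2-yl member and 9.6 kcal/mol for the 3-nitrophenyl member; the two differ by 3.5 kcal/mol, with the oxazol-2-yl member the lower.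

Subtracting the oxazol-2-yl member's reaction energy from the 3-nitrophenyl member's gives the energy of a formal exchange: the 3-nitrophenyl member's reaction forwards, the oxazol-2-yl member's backwards.

Between the gas phase and the conductor-like model of toluene the shifts in reaction energy are +0.1 kcal/mol for the oxazol-2-yl member, +0.3 kcal/mol for the 3-nitrophenyl member; with its sign, the difference is +3.3 kcal/mol before and +3.5 kcal/mol after the change, 0.2 kcal/mol apart.

For 240 pairs from 221 reactions of the class, a pair's difference changes by a median of 0.2 kcal/mol, against 0.3 kcal/mol for a reaction energy alone, both as sizes; in eight pairs out of ten the change is 0.4 kcal/mol or less; a lower member can be named in the gas phase in 132 pairs: in the conductor-like model of toluene the same member is lower in 125, the other in none, and the call is too close in 7; this pair is part of that count.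

On a further pair from this class, take the difference as it stands in the gas phase and use that value in the conductor-like model of toluene: eight pairs out of ten stay within 0.4 kcal/mol; the lower member stays the lower in 125 of 132 pairs that can be ranked; for a single reaction energy the median shift is 0.3 kcal/mol, above the difference's 0.2 kcal/mol yet under two times that; the counts compare one setting with the other and give no verdict on the continuum model.

Carried over unchanged, this pair's difference would be off by 0.2 kcal/mol, within the 0.4 kcal/mol allowed; in the gas phase as in the conductor-like model of toluene, the lower reaction energy belongs to the oxazol-2-yl member.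

How often such an estimate holds was counted on some computed cases of the class; for further cases it may hold less often.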